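A: Read the groups off the drawing: `FC(F)(F)[C:1](/[CH:3]=[CH:2]/CCC[CH:4]=[CH2:6])=[CH2:5]>>FC(F)(F)[C:1]1=[CH:3][C@H:2]2CCC[C@@H:4]2[CH2:6][CH2:5]1`. The trifluoromethyl group sits on C1, which is doubly bonded to the methylene end C5 and singly bonded to C3. C3 is doubly bonded to C2. A three-carbon chain links C2 to C4, and C4 is doubly bonded to the methylene end C6.

B: Which bonds must change?

A: C2-C4 forms and C5-C6 forms. C1-C3 rises to a double bond, C2-C3 drops to a single bond, C1-C5 drops to a single bond and C4-C6 drops to a single bond. The drawn product holds a five-membered ring fused to a six-membered ring. As drawn, from left to right, this step is an intramolecular Diels-Alder reaction.

B: What height of barrier would one expect from the structures alone?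

A: The forecaster reasoned that neither the diene part nor the alkene end was strongly activated. It expected the barrier of an ordinary cycloaddition with little polarization, lowered somewhat by the chain holding the two ends near each other.

B: And the two new bonds?

A: The forecaster argued that the short chain would pin C4 close to C2. The forecaster pictured C5 and C6 as free ends that would have to swing together. It expected the trifluoromethyl group next to C5 to make that end a little reluctant to pyramidalize. So C2-C4 should run ahead of C5-C6.

B: And the course of the whole step?

A: The forecaster judged the step clearly exothermic. It expected a transition state near the middle of the path. The path should pass through a single stage with no intermediate.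

B: Then take the calculation, with C2-C4 and C5-C6 in view.

A: Throughout, energies are given in electronic energy at B3LYP-D3(BJ)/def2-SVP in the gas phase and a barrier is counted from the minimum at the reactant end of the path, unless something else is named. Likewise, the bond orders are of Wiberg's kind, in the IAO basis and the charges are IAO charges. On C2-C4 and C5-C6, 3% of the way along the stretch of the path in which the bonds change, the electronic energy at B3LYP-D3(BJ)/def2-SVP in the gas phase lies 9.0 kcal/mol above the minimum at the reactant end of the path; C2-C4 measures 2.64 Å (bond order 0.06), C5-C6 measures 2.72 Å (0.06).

B: Where does the transition state lie?

A: 44% of the stretch of the path in which the bonds change lies before the transition state. On its character, the blind forecast that the transition state would be central does not hold: the two forming bonds have made 35% of their change in bond order at the transition state, on average: by that measure (under 40% early, over 60% late) it is early; where it lies on the way, in per cent of the stretch, is another measure.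

B: How high is the barrier?

A: The calculation gives a 22.9 kcal/mol barrier at ωB97M-V/def2-TZVP//B3LYP-D3(BJ)/def2-SVP in the gas phase, in electronic energy, above the minimum at the reactant end of the path. Next comes an 18.1 kcal/mol barrier at B3LYP-D3(BJ)/def2-SVP in the gas phase, in electronic energy, above the minimum at the reactant end of the path. The blind forecast of 23.0 kcal/mol for the barrier in electronic energy above the minimum at the reactant end of the path at B3LYP-D3(BJ)/def2-SVP in the gas phase was 4.9 kcal/mol too high.

B: How far along the stretch do C2-C4 and C5-C6 each reach their midpoint?

A: C2-C4 has made half of its change by 56% of the stretch of the path in which the bonds change, and C5-C6 has made half of its change by 51% of that stretch. On the sequence: the blind forecast that C2-C4 would change before C5-C6 along the path stays open: the calculation does not settle it.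

B: How many stages does the path have?

A: The forecast that the path would run in one stage holds: the path has a single stage.

B: And C2-C4 and C5-C6 at the close of the stretch?

A: 100% of the way along the stretch of the path in which the bonds change, the electronic energy at B3LYP-D3(BJ)/def2-SVP in the gas phase lies 24.7 kcal/mol below the minimum at the reactant end of the path; C2-C4 measures 1.66 Å (bond order 0.91), C5-C6 measures 1.61 Å (0.97). From the point at 100% of that stretch the energy has 13.7 kcal/mol yet to fall to the minimum at the product end of the path. Overall the step has a reaction energy of -38.4 kcal/mol at B3LYP-D3(BJ)/def2-SVP in the gas phase, in electronic energy, between the minima at the two ends of the path.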